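The methyl member: `C[c:8]1[n:3][n:9][cH:4][n:7][n:11]1.C[CH:5]=[CH2:6]>>C[C@:8]12[N:3]=[N:9][C@H:4]([N:7]=[N:11]1)[CH2:6][C@@H:5]2C`. The methoxy member: `C[c:8]1[n:3][n:9][cH:4][n:7][n:11]1.CO[CH:5]=[CH2:6]>>CO[C@H:5]1[C@:8]2(C)[N:3]=[N:9][C@@H:4]([N:7]=[N:11]2)[CH2:6]1`.

The pair shown is made of two reactions of a single class: each time, from left to right as drawn, a Diels-Alder reaction of an azine with an alkene or allene.

The methyl member and the methoxy member start from one azine, a six-membered ring running C8, N3, N9, C4, N7, N11, with a methyl group on C8 and a hydrogen on C4. Beside it on each left-hand side stands an alkene with its double bond between C5 and C6, and C6 is a methylene end. Each right-hand side is one bicyclic molecule holding every atom of the left-hand side, with C8 and C4 linked by three two-atom bridges. Two bonds form in both members, C8-C5 and C4-C6. The double bond of the alkene is gone: C5-C6 drops to a single bond. C8-N3, C8-N11, N7-C4 and N9-C4 drop to single bonds, and N3-N9 and N11-N7 rise to double bonds. The one group changed is the substituent on C5: a methyl group in the methyl member, and in the methoxy member a methoxy group, bound through its oxygen. On the left-hand side this group sits on an alkene carbon, on the right-hand side on a ring carbon. On both sides it stands on C5, an atom whose bonds change, next to C6, and on the right-hand side next to C8 as well.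

Which member has the lower, that is the more negative, reaction energy is said only for differences above 1.0 kcal/mol; the reaction energies compared are electronic ones, from the single level B3LYP-D3(BJ)/def2-SVP; both reaction energies are defined alike: the difference between the separate, relaxed molecules of the two sides, with the left-hand side subtracted; the structures of reactants and products were optimised once, in the gas phase, and both media use them.

The methyl member's reaction energy in the gas phase amounts to -22.6 kcal/mol, the methoxy member's to -17.0 kcal/mol; the two differ by 5.6 kcal/mol, with the methyl member the lower.

In a conductor-like polarizable continuum model of toluene the methyl member shows a reaction energy of -22.3 kcal/mol, the methoxy member one of -16.7 kcal/mol: a difference of 5.6 kcal/mol, and the methyl member lies lower.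

Subtracting the methyl member's reaction energy from the methoxy member's gives the energy of a formal exchange: the methoxy member's reaction forwards, the methyl member's backwards.

From the gas phase to the conductor-like model of toluene, +0.3 kcal/mol is the shift of the methyl member's reaction energy and +0.3 kcal/mol that of the methoxy member's: the difference stays at +5.6 kcal/mol, the same to the tenth.

From 277 reactions of this class 319 pairs were formed and counted: one reaction energy shifts by 0.9 kcal/mol and a pair's difference by 0.4 kcal/mol (median sizes); in eight pairs out of ten the difference changes by 0.7 kcal/mol at most; a lower member is named in the gas phase in 233 pairs; in the conductor-like model of toluene that member stays lower in 217, gives way in none, and the call is too close in 16; this pair was itself counted for the class.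

Looking ahead to the next pair of this class, the difference in the gas phase is kept as the estimate in the conductor-like model of toluene, with 0.7 kcal/mol either way covering eight cases out of ten; the lower member stays the lower in 217 of 233 pairs that can be ranked; single reaction energies are shifted at least twice as much, 0.9 kcal/mol against 0.4 kcal/mol in the median; agreement between the two settings is counted; the accuracy of the continuum model is a separate matter.

In this pair the difference is the same to the tenth at both settings, within the rule's 0.7 kcal/mol; the ranking is the same both times: the methyl member lies lower in the gas phase and in the conductor-like model of toluene.

How often such an estimate holds was counted on some computed cases of the class; for further cases it may hold less often.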